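`CC(=O)/[CH:3]=[N+:7](/C)[O-:2].FC(F)(F)[CH:9]=[CH2:4]`

Student: When these two molecules join to make the ring, where on the way does the energy peak, and how do the two new bonds stand there?

Tutor: Look at the ring of atoms in which the bonds change. It has five members: C3, N7 and O2 from one molecule, C4 and C9 from the other. The three-atom partner is `CC(=O)/[CH:3]=[N+:7](/C)[O-:2]`. In it C3 carries an acetyl group and is drawn with a double bond to N7; N7 bears a methyl group and a formal positive charge; O2 is bonded to N7 and bears the formal negative charge. The two-atom partner is `FC(F)(F)[CH:9]=[CH2:4]`, where C9 carries the trifluoromethyl group and C4 is the methylene end of the double bond.

The product is `CC(=O)[C@@H:3]1[N:7](C)[O:2][CH2:4][C@H:9]1C(F)(F)F`, and reading it against the reactants tells which bonds are involved. C3-C9 forms. O2-C4 forms. C3-N7 drops to a single bond, and C9-C4 drops to a single bond too. So the carbon with the acetyl group ends up beside the carbon with the trifluoromethyl group, and the oxygen ends up on the methylene carbon. The arrangement followed here is the endo one, with the three-atom partner s-trans.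

That leaves your questions open. Where on the path does the transition state lie? How long are the two new bonds around it, and how much bond is already in them? How high is the barrier?

Two conventions are needed for what comes next. For the bonds, bond orders are Wiberg bond orders in the IAO basis. For the energies, unless something else is named, an energy here is an electronic energy at B3LYP-D3(BJ)/def2-SVP in the gas phase, and a barrier is counted from the complex of the two partners.

Now walk along the path from the reactant end, and stop in the middle of it. Watch the two gaps that have to close, one between carbons and one between oxygen and carbon. 50% into the stretch of the path in which the bonds change, the electronic energy at B3LYP-D3(BJ)/def2-SVP in the gas phase stands at 14.1 kcal/mol above the complex of the two partners; C3-C9 is 2.24 Å long (bond order 0.32), O2-C4 is 2.01 Å long (0.39).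

You asked about the top of the climb. In the calculation, the transition state lies at 53% of the stretch of the path in which the bonds change. As for the character of that saddle point, judged by how far the bond changes have come, the transition state is central.

Does the route pause anywhere, or is there an intermediate to draw? On this, the path runs in one stage.

Go on toward the product side and look at the same two distances and at the energy again. 76% into the stretch of the path in which the bonds change, the electronic energy at B3LYP-D3(BJ)/def2-SVP in the gas phase stands at 6.8 kcal/mol above the complex of the two partners; C3-C9 is 1.94 Å long (bond order 0.67), O2-C4 is 1.73 Å long (0.73).

You can also ask of each new bond by itself where its midpoint comes. For the carbon-carbon bond, C3-C9 reaches half of its change at 62% of the stretch of the path in which the bonds change. For the bond to oxygen, O2-C4 reaches half of its change at 57% of that stretch.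

What remains is the height of the climb itself. Along this path the optimised structures give a barrier in electronic energy above the complex of the two partners at B3LYP-D3(BJ)/def2-SVP in the gas phase that comes to 14.2 kcal/mol. A second treatment of the energy on the same geometries yields a barrier in electronic energy above the complex of the two partners at ωB97M-V/def2-TZVP//B3LYP-D3(BJ)/def2-SVP in the gas phase that comes to 16.2 kcal/mol.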